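Every bond stays in place across this step, and the start and end share one drawing: `c1c[cH:9][c:8]2[c:3](-[n:6]3[n:1]n[n:10][c:11]3-[c:2]3ccc4c(C=CS(=O)(=O)O4)[cH:5]3)[cH:7]ccc2c1`. The moving part is the naphthyl group on N6 of the tetrazole, attached through its carbon C3. The motion is a rotation about the bond linking two aromatic rings, through the flat form. Next to the axis, C11 bears an aryl ring, N1 is bare, C8 belongs to a fused ring and C7 bears a hydrogen. The source of the energies and coordinates is OrbMol v2 (a neural network potential).

The forecaster, working from the drawing alone, began with the crowding on both sides of N6-C3, with the aryl ring on C11 on one side and, on the other, N1, which had only a lone pair but lay beside the peri hydrogen H9. The naphthalene was taken to stand steeply against the tetrazole at the start, giving up most of a conjugation that was weak anyway in an electron-poor nitrogen ring. The forecaster stopped short of a full right angle, reasoning that an offset contact between the two flanking aryl faces and a faint pull of conjugation tilted the rings a little. In the flat form, H9 against the N1 lone pair was judged mild, compressed yet almost weakly attractive, and the real cost was placed at H7 pressing on C11 and the ipso carbon of the aryl ring. Several reliefs were counted: splayed exterior angles of the five-membered ring, the aryl on C11 turning towards perpendicular and bending away, and in-plane bending of N6-C3. These reliefs, the forecaster reasoned, kept the barrier moderate, though well above that of an unhindered biaryl.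

The calculation traced the path from start to end through a single saddle point. The potential mimics ωB97M-V with def2-TZVPD. The geometry of that path comes first. The twist about N6-C3 reads 0° at the saddle point, against about 80° at the start and about 75° at the end. At the transition state C11 faces C7 and N1 faces C8. A second flat form, C11 beside C8, was left out. At the transition state the dihedral angle C11-N6-C3-C8 comes to 180°. The contacts at this point involve both edges of the naphthalene. C2 is the ring carbon of the aryl group bonded to C11, and H7 sits on C7 of the naphthalene. At the transition state, where C11 meets C7, C2···H7 is down to 2.22 Å. H9 sits on the carbon beside C8, in the second ring of the naphthalene. On the edge where N1 faces C8, the closest contact at the saddle point is N1···H9 at 2.10 Å. The angle N1-N6-C3 stays at 122° throughout. The aryl group itself is a benzene ring fused to a six-membered ring holding sulfur and oxygen. The group joined through C2-C11 turns as well. The guess for the twist at the start, 72°, lay about 8° too narrow. The energy profile comes next. The measure is gas-phase electronic energy, from the starting minimum. The turn requires a climb of 11.2 kcal/mol to the saddle point. The path started from one initial conformer. The guess of 9.5 kcal/mol for the barrier lay 1.7 kcal/mol too low. The end minus the start comes to 0.0 kcal/mol, and the two count as level.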